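Notes to self, one pair to come back to.

Drawn with labels, the first reaction is `O=[C:3]1CC[CH2:5][NH:8]1>>[H]/[N:8]=[CH:5]/CC[CH:3]=O` and the second reaction is `N/[CH:12]=[C:9](\N)[C:10](=O)[CH2:7]O>>N[C@H:12]1[C:10](=O)[C@:9]1(N)[CH2:7]O`.

Of the ring opening of the lactam to the open-chain imino aldehyde and the ring closure of the amino enone to the cyclopropanone, which has the higher barrier, and how does the gap between the two change on the way from electronic energy to free energy?

Start with the first reaction, atom by atom. The reactant is a lactam, a cyclic amide, in a five-membered ring. That ring holds four carbons and one nitrogen. C3 is the carbonyl carbon, and it carries the oxygen through a double bond. N8 is the ring nitrogen; it carries one hydrogen and is bonded to C3, and that link is the amide bond of the molecule. C5 sits on the other side of N8. It is a methylene carbon with two hydrogens, and one of them is named H5. Two unlabelled methylene groups complete the ring, running from C5 round to C3. Counting the bonds to hydrogen off the drawing: six on carbon and one on N8, seven in all.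

The product holds the same atoms, laid out as an open chain. At one end stands N8, still with its hydrogen, joined by a double bond to C5, which keeps one hydrogen. That end is an imine. At the other end stands C3, which still holds its oxygen and now carries the former H5. That end is an aldehyde. The two methylene groups link the two ends and are untouched.

Bond by bond, then. C3-N8 breaks, and that opens the ring. C5-H5 breaks. C3-H5 forms. C5-N8 rises to a double bond. Two bonds break and one forms, and the change between the nitrogen and its remaining carbon is one of order. Read as a whole, H5 travels from C5 across to C3. The amide is gone, and an imine and an aldehyde stand in its place. In the transition state of the lactam opening, the reacting atoms C3, H5, C5 and N8 form a ring of four atoms.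

Now the second reaction. The reactant has no ring at all. Its backbone is an open chain of four carbons: C12, C9, C10, C7. A carbon-carbon double bond joins C12 and C9. C12 carries an amino group and one hydrogen. C9 carries the other amino group and is bonded to C10. C10 is a ketone carbon. C7 is a methylene carbon bearing a hydroxyl group, and it hangs on C10. So the molecule is an amino enone with a hydroxymethyl group on the ketone carbon. Bonds to hydrogen, again off the drawing: one on C12, four on the two nitrogens, two on C7, one on the hydroxyl oxygen, eight in all.

The product is a cyclopropanone. Its three-membered ring is made of C12, C10 and C9, with C10 still the ketone carbon. C12 keeps its amino group and its hydrogen. C9 keeps its amino group and now bears C7 as well, with the hydroxyl group still on C7. C9 therefore has four bonds to atoms other than hydrogen. Both C12 and C9 are drawn as stereocentres in the product.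

Bond by bond here too. C7-C9 forms. C10-C12 forms, and that closes the ring. C7-C10 breaks. C9-C12 drops to a single bond. Two bonds form and one breaks, and the change between the two alkene carbons is one of order. Read as a whole, the hydroxymethyl group has shifted from C10 to C9, and C10 has reached across to C12. In the transition state of the enone rearrangement, the reacting atoms C7, C9, C12 and C10 form a ring of four atoms.

Reading the two accounts against each other, a few things line up. Each reaction takes one molecule to one molecule. In both, the carbonyl oxygen stays on its carbon throughout. In both, four atoms do the reacting. The differences are plain too. The lactam loses a ring and the amino enone gains one. The lactam has six heavy atoms, the amino enone eight. In the lactam opening the nitrogen sits at a changing bond, whereas in the enone rearrangement the two amino groups and the hydroxyl group are carried along, and all four reacting atoms are carbons. The thing on the move is a hydrogen in one drawing and a carbon group in the other.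

Put the lactam and the amino enone next to each other and in the first reaction a hydrogen is among the atoms whose bonds form or break, in the second reaction none is; both start from one molecule and end as one; the two are paired because their electronic barriers lie within 5.0 kcal/mol, their heavy atoms within three, they share no molecule and are not of one class.

Each barrier is counted from the minimum at the reactant end of the path; all stand at ωB97M-V/def2-TZVP on geometries from B3LYP-D3(BJ)/def2-SVP in the gas phase.

Temperature 298.15 K; zero-point and thermal terms from a frequency calculation at B3LYP-D3(BJ)/def2-SVP.

The first reaction's barrier in kcal/mol: electronic energy 95.0; with zero-point energy 90.0; enthalpy 90.0; free energy (harmonic, 1 atm) 90.2; free energy (low modes after Grimme, 1 M) 90.2.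

From electronic energy to free energy, the second reaction's barrier in kcal/mol reads 91.0 (electronic energy), 88.3 (zero-point energy added), 88.4 (enthalpy), 88.3 (free energy, harmonic, 1 atm), 88.2 (free energy, low modes after Grimme, 1 M).

A move of the standard state from 1 atm to 1 M changes neither free-energy barrier: one species goes in and one saddle point comes out in each reaction.

The low modes' treatment after Grimme moves the first reaction's barrier by about 0.0 and the second's by about 0.0 kcal/mol in the last step, apart from the standard state.

In electronic energy the first reaction's barrier is the higher by 4.0 kcal/mol, in free energy (low modes after Grimme, 1 M) by 2.0 kcal/mol: the gap has shrunk by 2.0 kcal/mol.

Zero-point energy gives -2.3, the step to enthalpy -0.1, the step to free energy +0.3 and the last step +0.1 kcal/mol to the first reaction's barrier less the second's: in sum -2.0 kcal/mol, from +4.0 kcal/mol in electronic energy to +2.0 kcal/mol in free energy (low modes after Grimme, 1 M); a plus raises the first reaction's barrier against the second's.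

No other step moves the gap as far as zero-point energy does; in 74 of every 100 pairs of this kind (a hydrogen at the changing bonds in one reaction alone; both from one molecule to one) drawn as this one is, computed alike, in which one step leads at all, the same step leads.

With zero-point energy the first reaction's barrier changes by -5.0 and the second reaction's by -2.7 kcal/mol: the lower step, by 2.3 kcal/mol, is the first reaction's.

C5-H5 sits in the lactam on the ring carbon bonded to N8, with two methylene groups between C5 and C3.

The first reaction has seven modes above 2,500 cm-1 in the reactant and six at the saddle point; the second has eight and eight; in both the first count equals the number of bonds to hydrogen atoms; C5-H5, the one bond to hydrogen that breaks in the first reaction, stands beside one such mode that is missing at its saddle point; the second reaction has no bond to hydrogen that breaks and keeps every such mode.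

Stretches of bonds to hydrogen on one side, everything else on the other: of the two zero-point steps the modes above 2,500 cm-1 give -4.3 in the first reaction and +0.1 kcal/mol in the second, 4.4 kcal/mol apart, the lower in the first reaction; all other modes together give -0.7 in the first and -2.8 kcal/mol in the second.

Back to our own pair, with its one travelling hydrogen in the lactam opening: the zero-point step is the lower where a hydrogen is among the atoms whose bonds form or break, as in 79 of 100 pairs of this kind; here every pair of the kind is counted, whichever step leads, and only the two zero-point steps are compared.

Stretches of bonds to hydrogen make up the modes above 2,500 cm-1; the first reaction's saddle point has one such stretch fewer than the reactant, that of the bond to hydrogen that breaks, and that stretch's zero-point energy comes off the barrier; the modes above 2,500 cm-1 put 4.4 kcal/mol between the two zero-point steps, and all other modes together take back 2.1 kcal/mol of it.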